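`CC(=O)N(C)[C:3]1=[CH:4][C@H:1]2O[C@@H:5]1[CH:7]=[CH:8]2`

Next to the reacting carbon C5 in the reaction `CC(=O)N(C)[C:3]1=[CH:4][C@H:1]2O[C@@H:5]1[CH:7]=[CH:8]2>>CC(=O)N(C)[c:3]1[cH:4][cH:1]o[cH:5]1.[CH:8]#[CH:7]` stands C3, which bears an amide nitrogen carrying a methyl group and an acetyl group. As drawn, from left to right, this step is a retro-Diels-Alder loss of an alkyne from a 7-oxanorbornadiene to a furan. The reactant `CC(=O)N(C)[C:3]1=[CH:4][C@@H:1]2[CH:8]=[CH:7][C@H:5]1O2` is bicyclic, with C1 and C5 as its bridgeheads. Three bridges join them: a single oxygen atom, the pair C3 and C4, and the pair C7 and C8, each pair drawn with a double bond. C1 and C5 each carry one hydrogen and each is bonded to the oxygen, and both are drawn as stereocentres. C4, the neighbour of C1, carries one hydrogen, as do C7 and C8. Two bonds break, C1-C8 and C5-C7. The product side holds two separate molecules. One is the furan `CC(=O)N(C)[c:3]1[cH:4][cH:1]o[cH:5]1`, a five-membered ring of the oxygen, C1, C4, C3 and C5, with the amide nitrogen on C3. The other is ethyne `[CH:8]#[CH:7]`, built from C7 and C8, whose double bond in the reactant is a triple bond here. In a Kekulé drawing of the furan, C1-C4 and C3-C5 are double bonds, and C4-C3 drops to a single bond. Electronic energies in the gas phase are used throughout; the geometries come from B3LYP-D3(BJ)/def2-SVP and stay the same at both levels; each reaction energy is taken between the separate, relaxed molecules of the two sides. At B3LYP/def2-SVP this step's reaction energy is 11.9 kcal/mol; at B3LYP-D3(BJ)/def2-SVP it is 17.6 kcal/mol; the shift is +5.7 kcal/mol. For this class (242 counted steps), the median shift is +7.0 kcal/mol, with eight of ten between +5.5 kcal/mol and +10.2 kcal/mol; among those counted, this step lies inside that span. For a further step in this class, add 7.0 kcal/mol to its reaction energy at B3LYP/def2-SVP to estimate the one at B3LYP-D3(BJ)/def2-SVP, usually to within 3.2 kcal/mol, as far as that span reaches from the median; that margin is on the change of level alone. Worked on this step, 11.9 kcal/mol plus 7.0 kcal/mol makes 18.9 kcal/mol, against 17.6 kcal/mol at B3LYP-D3(BJ)/def2-SVP; the difference, 1.3 kcal/mol, is inside the margin.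

How often such an estimate holds was counted on some computed cases of the class; for further cases it may hold less often.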